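`C[C@:4]1(c2ccc(C#N)cc2)[CH:2]=[CH:9][CH2:7]1`

A: C4 carries a methyl group and a phenyl ring with a cyano group para to the attachment point, and the step as drawn is `C[C@:4]1(c2ccc(C#N)cc2)[CH:2]=[CH:9][CH2:7]1>>C/[C:4](c1ccc(C#N)cc1)=[CH:2]/[CH:9]=[CH2:7]`.

B: What ring does C4 stand in on the left?

A: A cyclobutene, four carbons in all: C4, C2, C9 and C7, with the double bond between C2 and C9.

B: And the neighbours of C4 inside that ring?

A: On one side C2, a vinylic carbon with one hydrogen; on the other C7, a methylene carbon with two hydrogens. C9 bears one hydrogen and links C2 to C7. C4 itself bears no hydrogen, and with four different groups on it, it is the stereocentre of the reactant.

B: Set the two sides against each other. Which ring bond is missing on the right?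

A: C4-C7 breaks. It lies across the ring from the double bond, and on the right C7 is a terminal carbon, no longer tied to C4.

B: Does any bond form?

A: None does. The four carbons stay in one chain, C4, C2, C9, C7, and the double bonds shift along it. C4-C2 rises to a double bond, C9-C7 rises to a double bond, and C2-C9 drops to a single bond.

B: What does the product look like around the substituents?

A: An open-chain diene. The methyl group and the cyanophenyl ring stay on C4, now a doubly bonded carbon at one end of the diene, and C7 is the methylene end at the other. The C4-C2 double bond is drawn with a defined geometry, and the stereocentre at C4 is gone.

B: How high is the saddle point between the two?

A: No structure was relaxed in a solvent: each number there rests on single points at the gas-phase geometries and is set against the gas phase; energies are electronic, at B3LYP-D3(BJ)/def2-SVP, the barrier counted from the minimum at the reactant end of the path; 0.5 kcal/mol or less counts as about the same. The calculation finds for this ring opening a barrier of 32.0 kcal/mol in the gas phase.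

B: For acetonitrile, the conductor-like model lowers the barrier by 0.8 kcal/mol; SMD lowers it by 0.3 kcal/mol: the second counts as about the same as in the gas phase.

A: For toluene, the conductor-like model lowers the barrier by 0.4 kcal/mol; SMD raises it by 0.2 kcal/mol: both count as about the same as in the gas phase.

B: Acetonitrile and toluene leave the barrier about where the other does, 0.4 kcal/mol apart, both in the conductor-like model.

A: By charge is meant the IAO charge.

B: The labelled atoms as drawn are C4, which bears the methyl group and the cyanophenyl ring, the ring carbons C2 and C9, and the methylene carbon C7; at them C4-C7 breaks, C4-C2 rises to a double bond, C9-C7 rises to a double bond, and C2-C9 drops to a single bond.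

A: At the transition state the labelled atoms bear about as much charge, signs aside, as at the reactant end of the path. Take 100 steps computed alike whose labelled atoms bear about as much charge, signs aside, at the transition state: acetonitrile in the conductor-like model lowers the barrier in 54 of them, leaves it about the same in 33 and raises it in 13; this step is among the 54 with the lower barrier; in SMD acetonitrile leaves this step's barrier about the same.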